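Notes to self on the thiolate plus bromoacetate substitution. What the forecaster could see: the two drawn structures, the list of bonds that change, the level and the medium. What it could not see: any number from the calculation. The reaction as drawn is `CC[S-:5].COC(=O)[CH2:1][Br:8]>>CC[S:5][CH2:1]C(=O)OC.[Br-:8]`. For naming, partner A is `CC[S-:5]`, which bears S5, and partner B is `COC(=O)[CH2:1][Br:8]`, which bears C1 and Br8. C1 is a methylene carbon, bonded on one side to Br8 and on the other to the carbonyl carbon of a methyl ester group. S5 carries the formal negative charge and sits at the end of an ethyl group. S5-C1 forms, C1-Br8 breaks, and the bromine leaves with the negative charge.

The forecast, in short. The forecaster reasoned that the ester carbonyl next to C1 would spread out the negative charge gathering on C1 during the exchange. It thought that a soft thiolate and a soft bromide leaving group should be a well matched pair. From that pairing the forecaster expected both changing bonds to be stretched well beyond their ordinary single-bond values at the saddle point, and it guessed both distances by scaling up ordinary bond lengths. The forecaster thought that the strong driving force might pull the saddle point toward the reactant side, but it judged that the charge spreading and the matched pairing would keep it central. For the barrier, the forecaster reasoned that the cost of bringing the partners together would already be paid in the complex, so it expected only a low climb for a substrate activated in this way.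

Now the calculation, starting with geometry. At the reactant end the optimised structure has C1-Br8 at 2.02 Å at the reactant end of the path. The saddle point shows C1-Br8 at 2.23 Å at the transition state. On that distance: the forecast of 2.45 Å for C1-Br8 was 0.22 Å too long. The other bond to ask about is the one to sulfur, and here the optimised saddle point has S5-C1 at 2.77 Å, against S5-C1 at 1.84 Å at the product end of the path. The blind forecast of 2.45 Å for S5-C1 at the transition state was 0.32 Å too short.

How far have the bonds come by then? A convention is needed for that: by bond order is meant the Wiberg bond order in the IAO basis, by charge the IAO charge, at B3LYP-D3(BJ)/ma-def2-SVP (with p functions on hydrogen). At the saddle point there is an S5-C1 bond order of 0.23 at the transition state and a C1-Br8 bond order of 0.65. Counted as progress, on average the two forming and breaking bonds stand at 23% of their change in bond order. As to where the saddle point sits on the path, the blind forecast that the transition state would be central does not hold: the saddle point is early.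

Last, the energy. Convention, noted once: unless something else is named, an energy here is a free energy (harmonic, 1 M) at ωB97M-V/def2-TZVP on geometries from B3LYP-D3(BJ)/ma-def2-SVP (with p functions on hydrogen) in a conductor-like polarizable continuum model of acetonitrile, and a barrier is counted from the complex of the two partners; the geometries were optimised in that medium too. The climb comes out as a barrier of 5.6 kcal/mol in free energy (harmonic, 1 M) above the complex of the two partners at ωB97M-V/def2-TZVP//B3LYP-D3(BJ)/ma-def2-SVP (with p functions on hydrogen) in a conductor-like polarizable continuum model of acetonitrile. For the height of the climb, the blind forecast of 11.0 kcal/mol for the barrier in free energy (harmonic, 1 M) above the complex of the two partners at ωB97M-V/def2-TZVP//B3LYP-D3(BJ)/ma-def2-SVP (with p functions on hydrogen) in a conductor-like polarizable continuum model of acetonitrile was 5.4 kcal/mol too high.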